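In the isourea `[H]/N=[C:9](\[O:5][CH:8]=C)[NH2:4]`, the central carbon C9 carries three heteroatoms: the imine nitrogen with its hydrogen, the amino nitrogen N4 and the oxygen O5. O5 in turn links C9 to C8, the oxygen-bearing end of a vinyl group. The reaction as drawn is `[H]/N=[C:9](\[O:5][CH:8]=C)[NH2:4]>>N=[C:9]=[O:5].C=[CH:8][NH2:4]`, and its products are isocyanic acid, `N=[C:9]=[O:5]`, and vinylamine, `C=[CH:8][NH2:4]`. The class of this step gathers steps that start from one molecule, drawn from two public data sets and recomputed alike, in each of which, as here, a carbon-nitrogen bond forms, a carbon-nitrogen bond breaks, a carbon-oxygen bond breaks and a carbon-oxygen single bond becomes a double bond. Of a structure only the changing bonds, and which of them have an atom in common, decide on membership; 10 non-hydrogen atoms is the largest member's size. C8 bears one hydrogen and is doubly bonded to a methylene end, while N4 bears two hydrogens and has C9 as its one heavy neighbour. The new bond N4-C8 forms between the amino nitrogen and the vinyl carbon. C9-N4 breaks, so the amino group passes from C9 to C8. C8-O5 breaks as well, and C9-O5 rises to a double bond. At the saddle point the reacting atoms N4, C9, O5 and C8 form a ring of four atoms. In the products, C9 is bonded to the imine nitrogen and to O5 alone, O5 is terminal, and C8 bears N4 in place of O5, which puts the vinyl group on nitrogen. Electronic energies in the gas phase, barriers from the minimum at the reactant end of the path; both levels on geometries from B3LYP-D3(BJ)/def2-SVP. At M06-2X/def2-TZVP this step's barrier is 59.4 kcal/mol, at ωB97M-V/def2-TZVP 56.7 kcal/mol: a move by -2.7 kcal/mol. Of its class 128 steps are computed alike: for them that move has a median of -2.5 kcal/mol, and eight of ten lie between -3.8 kcal/mol and -1.5 kcal/mol: this step lies inside that span. For a next step computed alike expect the barrier at ωB97M-V/def2-TZVP within 1.3 kcal/mol of its barrier at M06-2X/def2-TZVP plus the class's median: it held in eight of ten or more of these steps. Left as it stands, this step's 59.4 kcal/mol at M06-2X/def2-TZVP lies 2.7 kcal/mol from its barrier at ωB97M-V/def2-TZVP; once the median is added the distance is 0.2 kcal/mol (the sum: 56.9 kcal/mol): within the allowance. This step is one of the 128 steps counted.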